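I start with the groups. The diazo ester is `COC(=O)[C:6](C)=[N+:3]=[N-:1]`. C6 carries a methyl group and an ester group, and it is bonded to N3, which is bonded to the end nitrogen N1. The alkyne is `COCC[C:8]#[CH:5]`. C5 is the terminal carbon with its hydrogen. C8 carries the methoxyethyl chain. That gives me two ends on each molecule, C6 and N1 on one, C5 and C8 on the other.

Two bonds must form, and I see two ways to draw them. The substituted carbon at carbon path joins C6 to C8 and N1 to C5: `COC(=O)[C:6](C)=[N+:3]=[N-:1].COCC[C:8]#[CH:5]>>COCC[C:8]1=[CH:5][N:1]=[N:3][C@:6]1(C)C(=O)OC`. The substituted carbon at nitrogen path joins C6 to C5 and N1 to C8: `COC(=O)[C:6](C)=[N+:3]=[N-:1].COCC[C:8]#[CH:5]>>COCC[C:8]1=[CH:5][C@:6](C)(C(=O)OC)[N:3]=[N:1]1`. Each product has a ring of five atoms. I check the neighbours. In both products C6 has four: the methyl carbon, the ester carbon, N3 and one alkyne carbon. In `COCC[C:8]1=[CH:5][N:1]=[N:3][C@:6]1(C)C(=O)OC` the chain-bearing C8 sits next to C6. In `COCC[C:8]1=[CH:5][C@:6](C)(C(=O)OC)[N:3]=[N:1]1` it sits next to N1. On both paths C6-N3 drops to a single bond, and C8-C5 ends as a double bond in the ring.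

Which way should it go? The forecaster reasoned that the ester group would make the diazo partner electron-poor and that the alkyl chain would make the alkyne mildly electron-rich. It reasoned that the occupied orbital of the alkyne would meet the empty orbital of the dipole. It expected the largest coefficient of that empty orbital on C6. It expected the larger coefficient of the occupied orbital on C5. Matching these would pair C6 with C5 and would leave N1 for C8. The forecaster thought that the methyl and ester groups on C6 would push against the chain on C8 in the other orientation. The slender nitrogen end should tolerate C8 easily. The forecaster expected that the substituted carbon at nitrogen path would have the lower barrier.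

I need energies now. The level is ωB97M-V/def2-TZVP//B3LYP-D3(BJ)/def2-SVP in the gas phase, the energies are given in electronic energy and a barrier is counted from the separated molecules, unless something else is named. The blind forecast that the substituted carbon at nitrogen path would have the lower barrier does not hold: the barrier in electronic energy above the separated molecules at ωB97M-V/def2-TZVP//B3LYP-D3(BJ)/def2-SVP in the gas phase on the substituted carbon at carbon path, 18.7 kcal/mol, and that on the substituted carbon at nitrogen path, 18.4 kcal/mol, are about the same.

Next I go to the transition states. By bond order is meant the Wiberg bond order in the IAO basis, at B3LYP-D3(BJ)/def2-SVP. At each one the reacting atoms form a ring of five atoms, and the carbonyl group on C6 is s-trans: its oxygen lies on the side of its bond to C6 away from the double bond C6-N3.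

I take the substituted carbon at carbon path. The optimised structure has 2.30 Å for C6-C8 and 2.17 Å for N1-C5 at the transition state of the substituted carbon at carbon path. C6-C8 stands at 28% of its change in bond order, and N1-C5 stands at 29% of its change in bond order. I can state that plainly: N1-C5 and C6-C8 are about equally far along at the transition state of the substituted carbon at carbon path.

I turn to the substituted carbon at nitrogen path. Its saddle point has 2.20 Å for C6-C5 and 2.29 Å for N1-C8 at the transition state of the substituted carbon at nitrogen path. C6-C5 stands at 31% of its change in bond order, and N1-C8 stands at 25% of its change in bond order.

Where do these points lie along the way? The transition state is early in both paths.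

Now I set the two barriers side by side. The barrier in electronic energy above the separated molecules at ωB97M-V/def2-TZVP//B3LYP-D3(BJ)/def2-SVP in the gas phase of the substituted carbon at nitrogen path and that of the substituted carbon at carbon path lie 0.3 kcal/mol apart, which counts as about the same. I commit to that reading: the substituted carbon at nitrogen path and the substituted carbon at carbon path lie too close to name a winner.

Then I look at the products. The reaction energy in electronic energy between the separate, relaxed molecules of the two sides at ωB97M-V/def2-TZVP//B3LYP-D3(BJ)/def2-SVP in the gas phase on the substituted carbon at carbon path, -50.5 kcal/mol, is lower than that on the substituted carbon at nitrogen path, -49.0 kcal/mol.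

One more look at the barriers. The barrier in electronic energy above the separated molecules at B3LYP-D3(BJ)/def2-SVP in the gas phase on the substituted carbon at carbon path, 13.0 kcal/mol, and that on the substituted carbon at nitrogen path, 13.7 kcal/mol, are about the same.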